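Which bonds break in the step `CC(=O)c1ccc([C:5]2=[C:1](C)[C:9](=[O:8])[C:4](=[O:3])[O:10]2)cc1>>CC(=O)c1ccc([C:5]([C:1](C)=[C:9]=[O:8])=[O:10])cc1.[C-:4]#[O+:3]`, and what stands on each side of it?

C5 carries a phenyl ring with an acetyl group para to it and is joined by a double bond to C1, which carries a methyl group; C9 bears the oxygen O8, C4 bears the oxygen O3, and O10 is the ring oxygen between C4 and C5.

As drawn, from left to right, this step is a loss of carbon monoxide from a furan-2,3-dione to an alpha-oxoketene.

The reactant `CC(=O)c1ccc([C:5]2=[C:1](C)[C:9](=[O:8])[C:4](=[O:3])[O:10]2)cc1` holds a five-membered ring. Its atoms run C5, C1, C9, C4, O10 and back to C5, and the two carbonyl carbons C9 and C4 are neighbours in it.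

The product side consists of two separate molecules, `CC(=O)c1ccc([C:5](=[O:10])[C:1](C)=[C:9]=[O:8])cc1` and `[C-:4]#[O+:3]`. The first is an open chain: C5 is a ketone carbon with O10 as its carbonyl oxygen, bonded to the aryl ring and to C1, and C1, C9 and O8 make up the ketene unit, with C9 as its middle atom. The second is carbon monoxide, made of C4 and O3, drawn with a formal negative charge on C4 and a formal positive charge on O3.

Two bonds break, O10-C4 and C4-C9, and these are the two ring bonds of C4. No pair of atoms that is unbonded in the reactant is bonded on the product side. O10-C5 rises to a double bond, C9-C1 rises to a double bond, and C1-C5 drops to a single bond. C4-O3 is drawn double in the ring and triple in carbon monoxide.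

Only the level of the energy changes: the geometries are those of B3LYP-D3(BJ)/def2-SVP; each reaction energy is taken between the separate, relaxed molecules of the two sides; the comparison is of electronic energies in the gas phase. The reaction energy of this step is 22.0 kcal/mol at B3LYP/def2-SVP, 25.0 kcal/mol at B3LYP-D3(BJ)/def2-SVP: the reaction energy shifts by +3.0 kcal/mol. Among the 350 steps counted for this class, the same change of level shifts the reaction energy by +3.0 kcal/mol in the median, by +2.6 kcal/mol to +3.2 kcal/mol in eight of ten; this step, one of those counted, lies inside that span. Given a further step of the class, the estimate of the reaction energy at B3LYP-D3(BJ)/def2-SVP is the value at B3LYP/def2-SVP plus 3.0 kcal/mol, allowing 0.4 kcal/mol, that span's farthest reach from its median; that margin is on the change of level alone. On this step 22.0 kcal/mol plus 3.0 kcal/mol gives 25.0 kcal/mol, which is the value computed at B3LYP-D3(BJ)/def2-SVP to the tenth. This step's reaction energy is better taken from ωB97M-V/def2-TZVP, which on the same geometries gives +16.4 kcal/mol.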